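The forecaster's first thought on seeing the two structures was a group transfer around a ring. I start there too. The whole reaction is `N[C:4](=[O:2])[C:1]#[CH:9].C[CH2:5][CH:3]=O>>C[CH2:5][CH:9]=[C:1]=[C:4](N)[O:2][CH:3]=O`. I read off what has to happen. C5-C9 forms. C3-O2 forms. C5-C3 breaks. The carbon that moves is C3, the formyl carbon. It leaves its neighbour and ends on an oxygen. I name the molecules now: partner A is `C[CH2:5][CH:3]=O`, which bears C3 and C5, and partner B is `[CH:9]#[C:1][C:4](N)=[O:2]`, which bears C1, O2, C4 and C9.

Now the forecaster's argument. The forecaster pictured the formyl group being handed over while the new carbon-carbon bond closes in the same motion. It reasoned that a migrating carbon should bridge two centres poorly, since it would need directional overlap on both sides at once. It reasoned that a hydrogen would do this with ease. The forecaster argued that the amino group would push electron density toward O2 and would help it reach C3. The forecaster judged that this help would not offset the cost of cutting the carbon-carbon bond. The barrier was therefore expected to stand above that of ordinary ene chemistry. The forecaster thought the product would not be strongly stabilised, so the step should be roughly thermoneutral. The transition state should then sit in the middle of the path. Both C3-O2 and C5-C3 were expected to be long and partial at that point.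

That is the reasoning. Now I go to the calculation, geometry before energy. I ask how the path is built, and the path runs in one stage. The reacting atoms close a ring of six atoms at the saddle point. I take the oxygen contact. The optimised structure has C3-O2 at 1.72 Å at the transition state. On this distance, the forecast of 1.90 Å for C3-O2 is 0.18 Å longer than the calculated value. Next the bond that breaks. It starts from C5-C3 at 1.50 Å at the reactant end of the path. At the saddle point I find C5-C3 at 2.09 Å at the transition state. The forecast of 2.10 Å for C5-C3 is 0.01 Å longer than the calculated value and counts as a hit. The third distance completes the ring: the calculation puts C5-C9 at 2.12 Å.

Lengths are one view. Bond orders are another. A note on the terms: the bond orders are of Wiberg's kind, in the IAO basis and the charges are IAO charges, at B3LYP-D3(BJ)/def2-SVP. I go bond by bond. For the new carbon-carbon bond, C5-C9 has covered 38% of the way to its product bond order at the transition state. For the carbon-oxygen bond, C3-O2 has covered 48% of the way to its product bond order. For the old carbon-carbon bond, C5-C3 has covered 57% of the way to its product bond order. As a single figure, the three forming and breaking bonds have made 48% of their change in bond order on average. Where the saddle point lies along the path: the blind forecast that the transition state would be central holds: the transition state is central.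

Now the cost. The convention comes before any energy: what follows is electronic energy at ωB97M-V/def2-TZVP on geometries from B3LYP-D3(BJ)/def2-SVP in the gas phase wherever nothing else is named, with each barrier counted from the separated molecules. I want to know where the energy goes, so I split it. The 66.8 kcal/mol of electronic energy to distort partner A, the 30.5 kcal/mol of electronic energy to distort partner B and the electronic interaction energy of -23.1 kcal/mol between them add up to the barrier of 74.2 kcal/mol in electronic energy above the separated molecules at B3LYP-D3(BJ)/def2-SVP in the gas phase. Between the two partners, the electronic distortion energy of partner B at B3LYP-D3(BJ)/def2-SVP in the gas phase, 30.5 kcal/mol, is smaller than that of partner A, 66.8 kcal/mol. Charge moves as well: partner A has taken up 0.04 e of charge at the transition state. Then the energy on the same geometry, which comes out as a barrier of 81.7 kcal/mol in electronic energy above the separated molecules at ωB97M-V/def2-TZVP//B3LYP-D3(BJ)/def2-SVP in the gas phase. For the height of the climb, the blind forecast of 57.0 kcal/mol for the barrier in electronic energy above the separated molecules at ωB97M-V/def2-TZVP//B3LYP-D3(BJ)/def2-SVP in the gas phase lies 24.7 kcal/mol under the calculated value.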